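In `C=[C:7]=[C:3](C)[CH3:5].C[N:1]=[C:9]=O>>C=[C:7]([C:9](=O)[NH:1]C)[C:3](C)=[CH2:5]`, the groups at the reacting atoms can be read off the drawing. On the allene `C=[C:7]=[C:3](C)[CH3:5]`, C3 carries two methyl groups: the carbon of one is C5, which bears H5 among its three hydrogens, and the other is unlabelled. C7, the central allene carbon, is double-bonded to C3 and to an unlabelled methylene end. On methyl isocyanate `C[N:1]=[C:9]=O`, N1 carries a methyl group, and C9, the central carbon, is double-bonded to N1 and to oxygen. Its class: steps of two public data sets, computed anew, in which bonds between the same elements form, break and change their order in the same pattern. The allene thus brings two double bonds that share C7, and the isocyanate two double bonds that share C9. The central carbons of the two molecules become joined: C9-C7 forms. Hydrogen H5 passes from carbon to nitrogen: C5-H5 breaks and N1-H5 forms. C3-C7 drops to a single bond, C3-C5 rises to a double bond, and N1-C9 drops to a single bond. The carbon-oxygen double bond and the double bond from C7 to its methylene end are drawn unchanged. At the saddle point the reacting atoms C9, C7, C3, C5, H5 and N1 form a ring of six atoms. The product `[CH2:5]=[C:3](C)[C:7](=C)[C:9](=O)[NH:1]C` is an open-chain amide with a new carbon-carbon bond and a new bond from nitrogen to hydrogen. C9 now bears the oxygen, N1 and C7; N1 bears the former H5 and its methyl group; C7 bears C9, C3 and its methylene end; C3 bears the unlabelled methyl group and is double-bonded to C5, now a methylene end. Both barriers are electronic energies in the gas phase, counted from the separated molecules, on geometries from B3LYP-D3(BJ)/def2-SVP. -6.3 kcal/mol: by so much this step's barrier moves from B3LYP/def2-SVP, 34.7 kcal/mol, to B3LYP-D3(BJ)/def2-SVP, 28.4 kcal/mol. Among the 52 steps of its class computed alike the median move is -6.9 kcal/mol; between -8.7 kcal/mol and -5.7 kcal/mol lie eight of ten: this step lies inside that span. The barrier at B3LYP/def2-SVP with the class's median added came within 1.8 kcal/mol of the barrier at B3LYP-D3(BJ)/def2-SVP in eight of ten or more of these steps: allow for as much on a next step of the class. For this step too the sum came within the allowance: 27.8 kcal/mol, 0.6 kcal/mol from its barrier at B3LYP-D3(BJ)/def2-SVP; with nothing added the two barriers lie 6.3 kcal/mol apart; this step is one of the 52 steps counted.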